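The bonds to break in `C[n:5]1[n:9][c:4](-c2c(F)c(F)c(F)c(F)c2F)[o:1][c:2]1=O>>C[N-:5][N+:9]#[C:4]c1c(F)c(F)c(F)c(F)c1F.O=[C:2]=[O:1]` are C4-O1 and N5-C2. I read the left side now. It is a five-membered ring of O1, C2, N5, N9 and C4. C2 carries the exocyclic oxygen. N5 carries the methyl group. C4 carries the pentafluorophenyl ring. I cut C4-O1 and N5-C2, and the unit of C2, O1 and the exocyclic oxygen leaves as carbon dioxide. C2-O1 rises to a double bond. On the right, C4-N9 is drawn as a triple bond, N5 has a formal negative charge and N9 a formal positive one. The step drawn here, read from left to right, is a loss of carbon dioxide from a 1,3,4-oxadiazol-2(3H)-one to a nitrile imine.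

I take the saddle point and the minima on both sides as optimised at B3LYP-D3(BJ)/def2-SVP in gas phase. Every other level is a single point on those structures. So I have three questions. How high is the saddle point? What does each level give for it? How far does each level stand from the level of the optimisation?

I fix my counting now: barriers are counted from the reactant at its lowest located minimum; unless something else is named they are given in electronic energy, in the gas phase, at B3LYP-D3(BJ)/def2-SVP. The optimisation itself carries a barrier in electronic energy above the reactant at its lowest located minimum at B3LYP-D3(BJ)/def2-SVP in the gas phase that comes to 52.8 kcal/mol. Now the single points. I begin with a barrier in electronic energy above the reactant at its lowest located minimum at B3LYP/6-31G(d)//B3LYP-D3(BJ)/def2-SVP in the gas phase that comes to 53.5 kcal/mol. I change the method and write down a barrier in electronic energy above the reactant at its lowest located minimum at M06-2X/6-31G(d)//B3LYP-D3(BJ)/def2-SVP in the gas phase that comes to 63.1 kcal/mol. I keep that method, take the other basis set and reach a barrier in electronic energy above the reactant at its lowest located minimum at M06-2X/6-311+G(d,p)//B3LYP-D3(BJ)/def2-SVP in the gas phase that comes to 58.9 kcal/mol. Another method brings a barrier in electronic energy above the reactant at its lowest located minimum at PBE0-D3(BJ)/def2-TZVP//B3LYP-D3(BJ)/def2-SVP in the gas phase that comes to 57.5 kcal/mol. The last one brings a barrier in electronic energy above the reactant at its lowest located minimum at ωB97X-D/6-311+G(d,p)//B3LYP-D3(BJ)/def2-SVP in the gas phase that comes to 56.7 kcal/mol.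

Now the other end of the step, the two sides as separate molecules. I start again from the optimisation, with a reaction energy in electronic energy between the separate, relaxed molecules of the two sides at B3LYP-D3(BJ)/def2-SVP in the gas phase that comes to 43.7 kcal/mol. Beside it I write a reaction energy in electronic energy between the separate, relaxed molecules of the two sides at B3LYP/6-31G(d)//B3LYP-D3(BJ)/def2-SVP in the gas phase that comes to 40.1 kcal/mol. Then comes a reaction energy in electronic energy between the separate, relaxed molecules of the two sides at M06-2X/6-31G(d)//B3LYP-D3(BJ)/def2-SVP in the gas phase that comes to 52.9 kcal/mol. The other basis set gives a reaction energy in electronic energy between the separate, relaxed molecules of the two sides at M06-2X/6-311+G(d,p)//B3LYP-D3(BJ)/def2-SVP in the gas phase that comes to 46.1 kcal/mol. Next I note a reaction energy in electronic energy between the separate, relaxed molecules of the two sides at PBE0-D3(BJ)/def2-TZVP//B3LYP-D3(BJ)/def2-SVP in the gas phase that comes to 46.1 kcal/mol. I close this list with a reaction energy in electronic energy between the separate, relaxed molecules of the two sides at ωB97X-D/6-311+G(d,p)//B3LYP-D3(BJ)/def2-SVP in the gas phase that comes to 43.7 kcal/mol.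

Now the shifts of the barrier, in the same order of levels. I take them one at a time. Going from B3LYP-D3(BJ)/def2-SVP to B3LYP/6-31G(d)//B3LYP-D3(BJ)/def2-SVP, in electronic energy in the gas phase, moves the barrier, counted from the reactant at its lowest located minimum, by 0.7 kcal/mol, which counts as about the same. On to the next: going from B3LYP-D3(BJ)/def2-SVP to M06-2X/6-31G(d)//B3LYP-D3(BJ)/def2-SVP, in electronic energy in the gas phase, raises the barrier, counted from the reactant at its lowest located minimum, by 10.3 kcal/mol. With the other basis set, going from B3LYP-D3(BJ)/def2-SVP to M06-2X/6-311+G(d,p)//B3LYP-D3(BJ)/def2-SVP, in electronic energy in the gas phase, raises the barrier, counted from the reactant at its lowest located minimum, by 6.1 kcal/mol. Then, going from B3LYP-D3(BJ)/def2-SVP to PBE0-D3(BJ)/def2-TZVP//B3LYP-D3(BJ)/def2-SVP, in electronic energy in the gas phase, raises the barrier, counted from the reactant at its lowest located minimum, by 4.7 kcal/mol. One remains: going from B3LYP-D3(BJ)/def2-SVP to ωB97X-D/6-311+G(d,p)//B3LYP-D3(BJ)/def2-SVP, in electronic energy in the gas phase, raises the barrier, counted from the reactant at its lowest located minimum, by 3.8 kcal/mol.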